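Which bonds have to be made, and which broken, in `c1ccc([N+:4](=[CH2:6])[O-:3])cc1.C[C:9]#[CH:2]>>C[C:9]1=[CH:2][O:3][N:4](c2ccccc2)[CH2:6]1`?

As drawn, from left to right, this step is a 1,3-dipolar cycloaddition of a nitrone to an alkyne.

What are the two molecules on the left? The nitrone `c1ccc([N+:4](=[CH2:6])[O-:3])cc1` holds a chain of three atoms: C6, a methylene end, is double-bonded to N4, and N4 is single-bonded to O3. N4 carries a formal positive charge and a phenyl group; O3 carries a formal negative charge. The alkyne `C[C:9]#[CH:2]` has a methyl group on C9, and its terminal carbon C2 bears one hydrogen.

Which bonds are new on the right? C6-C9 forms between the methylene end of the nitrone and the methyl-bearing carbon of the alkyne. O3-C2 forms between the oxygen and the terminal carbon.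

What is gone? No pair of bonded atoms comes apart. C6-N4 drops to a single bond, and C9-C2, a triple bond in the alkyne, stands as a double bond in the product.

What is that product? The single molecule `C[C:9]1=[CH:2][O:3][N:4](c2ccccc2)[CH2:6]1` carries no formal charge, and its five-membered ring runs through C9, C2, O3, N4 and C6.

The geometries come from B3LYP-D3(BJ)/def2-SVP and stay the same at both levels; electronic energies in the gas phase are used throughout; by reaction energy is meant the difference between the separate, relaxed molecules of the two sides. From B3LYP/def2-SVP to B3LYP-D3(BJ)/def2-SVP this step's reaction energy goes from -47.9 kcal/mol to -52.9 kcal/mol: a shift of -5.0 kcal/mol. For this class (416 counted steps), the shift has a median of -6.9 kcal/mol, eight of ten from -8.7 kcal/mol to -5.4 kcal/mol; this step is among those counted and lies over that span. For a further step in this class, its reaction energy at B3LYP/def2-SVP less 6.9 kcal/mol stands for the one at B3LYP-D3(BJ)/def2-SVP, give or take 1.8 kcal/mol, as far as that span reaches from the median; that margin is on the change of level alone. Worked on this step, -47.9 kcal/mol less 6.9 kcal/mol makes -54.8 kcal/mol, where B3LYP-D3(BJ)/def2-SVP gives -52.9 kcal/mol, a gap of 1.9 kcal/mol, outside the margin.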